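In the six-membered ring of `CC(C)(C)O[C:3]1=[C:9](C(F)(F)F)[CH2:7][N:5]=[N:8][CH2:4]1`, a tert-butoxy group stands on C3 and a trifluoromethyl group on C9, and these two carbons are the ones next to the methylene carbons C4 and C7 that carry the ring's nitrogen atoms: C4 is bonded to C3 and C7 to C9. The reaction as drawn is `CC(C)(C)O[C:3]1=[C:9](C(F)(F)F)[CH2:7][N:5]=[N:8][CH2:4]1>>CC(C)(C)O[C:3]([C:9](C(F)(F)F)=[CH2:7])=[CH2:4].[N:5]#[N:8]`. The step drawn here, read from left to right, is a retro-Diels-Alder loss of dinitrogen from a 3,6-dihydropyridazine to a diene. On the left stands one molecule, a ring of four carbons and two nitrogens, with a double bond between N5 and N8 and a second double bond between C3 and C9. On the right stand two molecules: `[CH2:4]=[C:3](OC(C)(C)C)[C:9](=[CH2:7])C(F)(F)F`, an open-chain diene, and `[N:5]#[N:8]`, dinitrogen. Two bonds break, C7-N5 and C4-N8, and with them the ring is gone. C7-N5 lies on the side of the trifluoromethyl group and C4-N8 on the side of the tert-butoxy group. No bond joins a pair of atoms on the right that stood apart on the left. Within the carbon frame, C7-C9 rises to a double bond, C3-C4 rises to a double bond, and C9-C3 drops to a single bond. The nitrogen pair N8-N5, drawn double on the left, is the triple bond of dinitrogen on the right. C4 and C7 are the two methylene ends of the diene, and each of its two groups stands on an inner carbon. Everything here is at B3LYP-D3(BJ)/def2-SVP in the gas phase, the geometries and harmonic frequencies too; in this class one molecule becomes two; the two reaction energies told here are taken between the separate, relaxed molecules of the two sides, as the product side's energy less the reactant side's. A correction of -3.7 kcal/mol leads from this step's reaction energy of -30.4 kcal/mol in electronic energy to -34.1 kcal/mol with zero-point energy. Zero-point energy is what vibrations hold even at absolute zero; two molecules made from one have fewer vibrations together than the one had. Leaving the class aside and counting all 8,144 computed steps in which one molecule becomes two, none larger than 24 non-hydrogen atoms, the correction has a median of -3.8 kcal/mol, and four in five lie between -5.0 kcal/mol and -2.4 kcal/mol; for a step whose class is not counted, that gives: electronic reaction energy less 3.8 kcal/mol, margin 1.4 kcal/mol. Narrowed to this class (345 counted steps) the median correction is -4.0 kcal/mol and four in five fall between -4.3 kcal/mol and -3.7 kcal/mol; this step lies at the upper end of that range. The class's rule gives a further step's reaction energy with zero-point energy as its electronic reaction energy less 4.0 kcal/mol, give or take 0.3 kcal/mol (how far that range reaches from its median); the margins told here describe the correction's spread, not the reaction energy's accuracy. Worked on this step, the rule by the count of molecules gives -34.2 kcal/mol; computed: -34.1 kcal/mol; 0.1 kcal/mol apart, inside the count's margin of 1.4 kcal/mol. Worked with the class's median, -30.4 kcal/mol less 4.0 kcal/mol comes to -34.4 kcal/mol, 0.3 kcal/mol from the computed -34.1 kcal/mol, inside the class's margin of 0.3 kcal/mol; the nearer estimate is the coarser one. B3LYP-D3(BJ)/def2-SVP puts this step's electronic reaction energy too high: on the same geometries ωB97M-V/def2-TZVP gives -36.5 kcal/mol.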